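As drawn, `[CH2:3]=[CH2:6]` carries nothing but hydrogens on its two carbons, C3 and C6. Its partner `[H]/[N:4]=[CH:5]/C(=C)C` has an imine whose nitrogen N4 bears one hydrogen and whose carbon C5 is joined to a vinyl group that carries a methyl substituent. The products are `C#C` and `C=C(C)CN`. Reading the labelled reaction `[CH2:3]=[CH2:6].[H]/[N:4]=[CH:5]/C(=C)C>>[CH:3]#[CH:6].C=C(C)[CH2:5][NH2:4]`, H3 passes from C3 to N4 and H6 passes from C6 to C5. Two bonds form, N4-H3 and C5-H6, and two bonds break, C3-H3 and C6-H6. The bond C6-C3, drawn double in the reactant, is drawn triple in the product, and C5-N4 drops to a single bond. The reacting atoms form a ring of six at the transition state.

A forecaster who saw only the structures reasoned from the cost of the exchange. It reasoned that removing two vinylic hydrogens should cost more than saturating the imine returns, and that the conjugation of the imine with its vinyl neighbour would be given up as well. The forecaster judged the vinylic bonds to hydrogen to be strong, so it expected a reluctant donor of hydrogen. From this it expected a very high barrier and a late transition state. The forecaster argued further that nitrogen would take H3 in the manner of a proton, since anion-like character at C3 should be more tolerable than cation-like character at C6. N4-H3 was therefore expected to change before C6-H6. The forecaster concluded that the path would run in two stages, with the transfer to nitrogen expected in the opening stage and the transfer to carbon expected in the closing one.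

Two conventions are needed for what comes next. On energies, the level is B3LYP-D3(BJ)/def2-SVP in the gas phase and the energies are given in electronic energy, unless something else is named; a barrier is counted from the complex of the two partners. On the bonding descriptors, by bond order is meant the Wiberg bond order in the IAO basis, by charge the IAO charge.

The path is followed from the reactant end, and the thing to look at there is where the two migrating hydrogens stand between their old and new partners. In the calculation, 4% into the stretch of the path in which the bonds change, the electronic energy at B3LYP-D3(BJ)/def2-SVP in the gas phase stands at 16.6 kcal/mol above the complex of the two partners; C5-H6 is 1.85 Å long (bond order 0.05), N4-H3 is 1.77 Å long (0.07), C6-H6 is 1.11 Å long (0.90), C3-H3 is 1.09 Å long (0.87).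

The next question is where the saddle point sits on this stretch. On its location, the transition state lies at 52% of the stretch of the path in which the bonds change. The four bonds to hydrogen can be inspected at that place: 52% into the stretch of the path in which the bonds change, the electronic energy at B3LYP-D3(BJ)/def2-SVP in the gas phase stands at 58.2 kcal/mol above the complex of the two partners; C5-H6 is 1.36 Å long (bond order 0.46), N4-H3 is 1.12 Å long (0.69), C6-H6 is 1.35 Å long (0.46), C3-H3 is 1.64 Å long (0.23). Regarding the character of the saddle point, the blind forecast that the transition state would be late holds: judged by how far the bond changes have come, the transition state is late.

How high is the top of the path? The computed profile has a 58.2 kcal/mol barrier in electronic energy above the complex of the two partners at B3LYP-D3(BJ)/def2-SVP in the gas phase. A single-point evaluation on the same geometry yields a 63.8 kcal/mol barrier in electronic energy above the complex of the two partners at ωB97M-V/def2-TZVP//B3LYP-D3(BJ)/def2-SVP in the gas phase. The blind forecast of 58.0 kcal/mol for the barrier in electronic energy above the complex of the two partners at B3LYP-D3(BJ)/def2-SVP in the gas phase was 0.2 kcal/mol too low, which counts as a hit.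

What remains is how the four transfers are distributed over the path. For the pair at nitrogen, N4-H3 reaches half of its change at 39% of the stretch of the path in which the bonds change, and C3-H3 reaches half of its change at 38% of that stretch. For the pair at carbon, C5-H6 reaches half of its change at 52% of that stretch, and C6-H6 reaches half of its change at 52% of that stretch. As to the sequence, the blind forecast that N4-H3 would change before C6-H6 along the path has the numbers leaning in its favour: they put N4-H3 ahead, though not by enough on every measure for a firm call. The forecast that the path would run in two stages does not hold: along the path the bonds change in one stage.

At the product end the same four distances are worth a final look, along with the energy that the system retains there: 99% into the stretch of the path in which the bonds change, the electronic energy at B3LYP-D3(BJ)/def2-SVP in the gas phase stands at 42.8 kcal/mol above the complex of the two partners; C5-H6 is 1.12 Å long (bond order 0.86), N4-H3 is 1.03 Å long (0.89), C6-H6 is 1.83 Å long (0.07), C3-H3 is 2.00 Å long (0.04).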